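In `C=[C:2]([NH2:5])[N:7](O)[C:9](C)=O>>C[C:9](=O)[NH2:5].C=[C:2]=[N:7]O`, C2 is doubly bonded to a methylene end and carries two nitrogens, the amino nitrogen N5 and N7; N7 bears a hydroxy group and the acyl carbon C9; C9 bears a methyl group and a carbonyl oxygen. A class here gathers steps in which the same bonds change; in this step a carbon-nitrogen bond forms, two carbon-nitrogen bonds break and a carbon-nitrogen single bond becomes a double bond; its fellow members are steps that start from one molecule, from a public data set, recomputed here. The class takes in which changing bonds share an atom and leaves out all else in a structure; in size the members go up to 10 non-hydrogen atoms. The reactant is one molecule, with an acetyl group on N7 and C2 as the link between N5 and N7. N5 and C9 are three bonds apart along the chain N5, C2, N7, C9, and those four atoms are the reacting ones. The new bond C9-N5 joins the two ends of that chain. N7-C9 breaks, which takes the acetyl group off N7, and C2-N5 breaks, which takes the amino group off C2. N7-C2 rises to a double bond. At the saddle point the reacting atoms form a ring of four atoms. Two molecules come out of the step. One is acetamide, `C[C:9]([NH2:5])=O`, with N5 now on C9. The other is the ketenimine `C=[C:2]=[N:7]O`, where C2 is doubly bonded to both the methylene carbon and N7. Both barriers are electronic energies in the gas phase, counted from the minimum at the reactant end of the path, on geometries from B3LYP-D3(BJ)/def2-SVP. From M06-2X/def2-TZVP to ωB97M-V/def2-TZVP this step's barrier goes from 62.6 kcal/mol to 61.7 kcal/mol: by -0.9 kcal/mol. Over 162 steps of the class, computed alike, that change has a median of -1.2 kcal/mol; its middle eight tenths run from -1.9 kcal/mol to -0.5 kcal/mol: this step lies inside that span. Take the barrier at M06-2X/def2-TZVP of a next step computed alike and add the median of its class; the barrier at ωB97M-V/def2-TZVP should lie within 0.7 kcal/mol of that: the sum lay that near in eight of ten or more of the steps counted. Taken as it is, this step's barrier at M06-2X/def2-TZVP misses the one at ωB97M-V/def2-TZVP by 0.9 kcal/mol; once the median is added the distance is 0.3 kcal/mol (the sum: 61.4 kcal/mol): within the allowance. The 162 steps counted include this step.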